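Bonds to make, reading `CC/[CH:1]=[N+:7](/C)[O-:6].C[C:9](C)=[CH:8][N+](=O)[O-]>>CC[C@@H:1]1[N:7](C)[O:6][C@H:8]([N+](=O)[O-])[C:9]1(C)C`: C1-C9 and O6-C8, both new. No bond is lost outright in the drawing. C1-N7 drops to a single bond, and C9-C8 drops to a single bond. As drawn, from left to right, this step is a 1,3-dipolar cycloaddition of a nitrone to an alkene.

Now the atoms, so I can find my way back to this. C1 carries the ethyl group and one hydrogen. N7 carries a methyl group and the formal positive charge, and O6 holds the formal negative charge. On the other partner, C8 carries the nitro group and one hydrogen, and C9 carries two methyl groups. In the product, the chain C1, N7, O6, C8, C9 is closed by the two new bonds into a five-membered ring, with N7 and O6 neutral as drawn. The ethyl, methyl and nitro groups stay on their atoms as substituents.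

The saddle point here is exo, with the nitro group as reference group, and the reacting atoms there form a ring of five atoms. That saddle point and the minima on both sides were optimised at B3LYP-D3(BJ)/def2-SVP, and every other level in these notes is a single point on those geometries.

Open questions: how high is the barrier at that level, and what is the reaction energy? What do M06-2X/def2-TZVP and ωB97X-D/6-311+G(d,p) give for the same two quantities, and how far does each barrier stand from the one at the geometry's own level?

Unless something else is named, an energy here is an electronic energy at B3LYP-D3(BJ)/def2-SVP in the gas phase and a barrier is counted from the separated molecules.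

Starting from the geometry's own level, the calculation gives a barrier of 11.4 kcal/mol at B3LYP-D3(BJ)/def2-SVP in the gas phase, in electronic energy, above the separated molecules. The step as a whole comes with a -26.4 kcal/mol reaction energy at B3LYP-D3(BJ)/def2-SVP in the gas phase, in electronic energy, between the separate, relaxed molecules of the two sides.

On to M06-2X/def2-TZVP. These single points give a barrier of 19.5 kcal/mol at M06-2X/def2-TZVP//B3LYP-D3(BJ)/def2-SVP in the gas phase, in electronic energy, above the separated molecules. For the whole step they give a -28.7 kcal/mol reaction energy at M06-2X/def2-TZVP//B3LYP-D3(BJ)/def2-SVP in the gas phase, in electronic energy, between the separate, relaxed molecules of the two sides. Set against B3LYP-D3(BJ)/def2-SVP, M06-2X/def2-TZVP//B3LYP-D3(BJ)/def2-SVP raises the barrier, counted from the separated molecules, by 8.1 kcal/mol; both barriers are in electronic energy in the gas phase.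

Remaining level: ωB97X-D/6-311+G(d,p). Its single points come to a barrier of 16.9 kcal/mol at ωB97X-D/6-311+G(d,p)//B3LYP-D3(BJ)/def2-SVP in the gas phase, in electronic energy, above the separated molecules. The whole step then carries a -29.0 kcal/mol reaction energy at ωB97X-D/6-311+G(d,p)//B3LYP-D3(BJ)/def2-SVP in the gas phase, in electronic energy, between the separate, relaxed molecules of the two sides. Set against B3LYP-D3(BJ)/def2-SVP, ωB97X-D/6-311+G(d,p)//B3LYP-D3(BJ)/def2-SVP raises the barrier, counted from the separated molecules, by 5.5 kcal/mol; both barriers are in electronic energy in the gas phase.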